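`C[Si:7](C)(C)[C@H:3]1[CH:2]=[CH:4][C:9](c2ccco2)=[CH:1]1`

The bond to be made is Si7-C2 and the bond to be broken is Si7-C3, in the reaction `C[Si:7](C)(C)[C@H:3]1[CH:2]=[CH:4][C:9](c2ccco2)=[CH:1]1>>C[Si:7](C)(C)[C@@H:2]1[CH:3]=[CH:1][C:9](c2ccco2)=[CH:4]1`. As drawn, from left to right, this step is a [1,5]-sigmatropic shift of a silyl group around a cyclopentadiene ring.

The reactant is a cyclopentadiene with two substituents on its five-membered carbon ring. Going round the ring, the atoms run C3, C2, C4, C9, C1 and back to C3. C3 is the one saturated ring carbon, and it carries one hydrogen and the trimethylsilyl group, whose silicon is Si7. C2 is double-bonded to C4, C4 is singly bonded to C9, and C9 is double-bonded to C1. C9 bears a furan ring and no hydrogen, while C1, C2 and C4 carry one hydrogen each.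

The two carbons that exchange the silyl group, C2 and C3, are direct neighbours in the ring, joined by a bond drawn single on both sides of the arrow. C1 stands next to C3 and C4 next to C2. The furan-bearing C9 is reached from C2 through C4 and from C3 through C1.

In the product, Si7-C2 is the new bond and Si7-C3 is lost. Si7 keeps its three methyl groups on both sides. C2 is now the saturated ring carbon, with the silyl group and its one hydrogen, and C3 is a double-bonded ring carbon with one hydrogen. The ring's double bonds change places with the silyl group: C3-C1 rises to a double bond and C4-C9 rises to a double bond, while C2-C4 drops to a single bond and C9-C1 drops to a single bond. The furan ring is drawn unchanged and stays attached to C9, whose ring double bond now runs to C4.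

Reactant and product are identical in connectivity: each has a saturated ring carbon bearing the silyl group, and the furan ring on the ring carbon across from it. C2 takes the role of C3, C3 that of C2, C4 that of C1 and C1 that of C4. The stereocentre marks are opposite, and the product as drawn is the mirror image of the reactant.

How far a bond has come means the share that it has made of its change in Wiberg bond order between the path's two ends; energies are electronic, at B3LYP-D3(BJ)/def2-SVP, in the gas phase, counted from the minimum at the reactant end of the path. The barrier comes to 14.7 kcal/mol, the reaction energy to -0.6 kcal/mol. The saddle point has Si7-C2 at 2.21 Å (bond order 0.37) and Si7-C3 at 2.21 Å (bond order 0.38). 50%: so far, on the mean, the two forming and breaking bonds have come at the saddle point; over 152 steps of the class, computed alike, the median is 51%, and the middle eight tenths run from 49% to 54%: this step lies at the lower edge of that span, within a point of its end. These steps split at their median reaction energy, +1.4 kcal/mol: the half with the lower reaction energies has its saddle points at a median of 50%, the other half at 52%: in this class the bonds have come less far at the saddle points of the steps with the lower reaction energies; this step is of the half with the lower reaction energies. Over 87 classes computed alike the classes' saddle points lie at a median of 27% in the most downhill third of the classes, by their median reaction energies (-107.9 kcal/mol to -31.5 kcal/mol), of 39% in the middle third and of 51% in the third at the uphill end (-9.5 kcal/mol to +39.7 kcal/mol); this step's class, at +1.4 kcal/mol, stands in the last third; for related steps textbooks know this direction, the more downhill the earlier the saddle point, as the Hammond postulate. In this step's class the bonds have come within 3 points of the class's median in eight of ten or more of the steps: so much to allow for on a next step of the class; less far the lower that next step's reaction energy.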